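What sits on the atoms that will react? The reaction as drawn is `C[C:6]1=[C:10](C(F)(F)F)[C:4](=[O:3])[C:5](=[O:9])[N:7]1C>>C/[C:6]([C:10](C(F)(F)F)=[C:4]=[O:3])=[N:7]\C.[C-:5]#[O+:9]`. The reactant holds a five-membered ring. N7 and C6 each carry a methyl group, and C10 carries the trifluoromethyl group. C4 and C5 are neighbouring carbonyl carbons, C4 bearing O3 and C5 bearing O9, and C5 is bonded to N7.

As drawn, from left to right, this step is a loss of carbon monoxide from a pyrrole-2,3-dione to an imidoylketene.

What must change for that to happen? N7-C5 and C5-C4 break, and C5 leaves with O9 as C5-O9 rises to a triple bond. In the remaining chain, N7-C6 rises to a double bond, C4-C10 rises to a double bond, and C10-C6 drops to a single bond.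

What should all this cost? The forecaster reasoned that the payback for the lost sigma bonds would come from the stronger carbon-oxygen bond of the departing fragment and from the new ketene and imine pi bonds. The forecaster thought the starting ring a comfortable arrangement and the ketene a high-energy group. The forecaster concluded that the products would lie uphill of the reactant. The forecaster judged the barrier by analogy with dicarbonyl rings that require heating.

What has to be fixed before a number means anything? Barriers are counted from the reactant at its lowest located minimum; unless something else is named they are given in electronic energy, in the gas phase, at ωB97M-V/def2-TZVP//B3LYP-D3(BJ)/def2-SVP.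

How high, then, is the saddle point? The calculation arrives at a 45.3 kcal/mol barrier in electronic energy above the reactant at its lowest located minimum at ωB97M-V/def2-TZVP//B3LYP-D3(BJ)/def2-SVP in the gas phase. The blind forecast of 36.0 kcal/mol for the barrier in electronic energy above the reactant at its lowest located minimum at ωB97M-V/def2-TZVP//B3LYP-D3(BJ)/def2-SVP in the gas phase came out 9.3 kcal/mol too low.

Is that the only figure one may quote? Zero-point motion is the next thing to ask about. Including it brings a 41.8 kcal/mol barrier in electronic energy with zero-point energy above the reactant at its lowest located minimum at ωB97M-V/def2-TZVP//B3LYP-D3(BJ)/def2-SVP in the gas phase. What of thermal terms at constant pressure? Here the step shows a 42.6 kcal/mol barrier in enthalpy above the reactant at its lowest located minimum at ωB97M-V/def2-TZVP//B3LYP-D3(BJ)/def2-SVP in the gas phase. The next question concerns the entropy term as well. The answer is a 40.7 kcal/mol barrier in free energy (harmonic, 1 atm) above the reactant at its lowest located minimum at ωB97M-V/def2-TZVP//B3LYP-D3(BJ)/def2-SVP in the gas phase.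

The treatment of low modes after Grimme gives each vibration an entropy between that of a harmonic oscillator and that of a free rotor, closer to the rotor the softer the vibration, while zero-point energy and enthalpy stay harmonic. Applied here, it yields a 41.1 kcal/mol barrier in free energy (low modes after Grimme, 1 atm) above the reactant at its lowest located minimum at ωB97M-V/def2-TZVP//B3LYP-D3(BJ)/def2-SVP in the gas phase. And the standard state? The last entry in this series is a 41.1 kcal/mol barrier in free energy (low modes after Grimme, 1 M) above the reactant at its lowest located minimum at ωB97M-V/def2-TZVP//B3LYP-D3(BJ)/def2-SVP in the gas phase.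

How firm is the electronic figure when only the method changes? On the geometries optimised at B3LYP-D3(BJ)/def2-SVP, the saddle point's and those of the minima on both sides, the barrier in electronic energy above the reactant at its lowest located minimum in the gas phase comes to 48.4 kcal/mol at B3LYP-D3(BJ)/def2-SVP, 56.7 kcal/mol at PBE0-D3(BJ)/def2-SVP, 52.1 kcal/mol at PBE0-D3(BJ)/def2-TZVP, 54.7 kcal/mol at ωB97X-D/def2-SVP and 45.3 kcal/mol at ωB97M-V/def2-TZVP. Each value can also be set against the one from the method that made the geometries. In electronic energy in the gas phase, the change from B3LYP-D3(BJ)/def2-SVP to PBE0-D3(BJ)/def2-SVP//B3LYP-D3(BJ)/def2-SVP raises the barrier, counted from the reactant at its lowest located minimum, by 8.3 kcal/mol. Next, in electronic energy in the gas phase, the change from B3LYP-D3(BJ)/def2-SVP to PBE0-D3(BJ)/def2-TZVP//B3LYP-D3(BJ)/def2-SVP raises the barrier, counted from the reactant at its lowest located minimum, by 3.7 kcal/mol. Finally, in electronic energy in the gas phase, the change from B3LYP-D3(BJ)/def2-SVP to ωB97X-D/def2-SVP//B3LYP-D3(BJ)/def2-SVP raises the barrier, counted from the reactant at its lowest located minimum, by 6.3 kcal/mol.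

Where does the step end? The path closes with a reaction energy in electronic energy between the minima at the two ends of the path at ωB97M-V/def2-TZVP//B3LYP-D3(BJ)/def2-SVP in the gas phase that comes to 30.5 kcal/mol. A second figure stands beside it: a reaction energy in electronic energy between the minima at the two ends of the path at B3LYP-D3(BJ)/def2-SVP in the gas phase that comes to 39.0 kcal/mol. One question remains, about the two products once they have parted. Its answer is a reaction energy in electronic energy between the separate, relaxed molecules of the two sides at ωB97M-V/def2-TZVP//B3LYP-D3(BJ)/def2-SVP in the gas phase that comes to 32.6 kcal/mol. The blind forecast of 8.0 kcal/mol for the reaction energy in electronic energy between the separate, relaxed molecules of the two sides at ωB97M-V/def2-TZVP//B3LYP-D3(BJ)/def2-SVP in the gas phase came out 24.6 kcal/mol too low.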